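`C[Si:7](C)(C)[C:8](c1ccco1)=[O:6]`

Note to self, structures only for now. The carbonyl carbon C8 carries a trimethylsilyl group through Si7 and a furan ring through the ring carbon next to the ring oxygen, and its oxygen O6 carries nothing else. The reaction as drawn: `C[Si:7](C)(C)[C:8](c1ccco1)=[O:6]>>C[Si:7](C)(C)[O:6][C:8]c1ccco1`. The step drawn here, read from left to right, is a 1,2-shift of silicon from carbon to oxygen in an acylsilane.

Reactant, atom by atom. Si7 has four neighbours: three methyl groups and C8. C8 has three neighbours: Si7, O6 and the furan carbon, with no hydrogen on it. O6 is bonded to C8 alone, through a double bond. The furan is a five-membered ring of four carbons and one oxygen, with two ring double bonds as drawn. That ring oxygen is a separate atom from O6 and carries no label.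

All the changes lie among Si7, C8 and O6. Si7-O6 forms. Si7-C8 breaks. C8-O6 drops to a single bond. The three methyl groups stay on silicon throughout, the furan stays attached to C8 through the same carbon, and the ring is drawn identically on both sides. Both structures are drawn neutral, with no formal charge on any atom.

What is new in the product is the silicon-oxygen link. O6 now bridges Si7 and C8 through two single bonds, Si7 bears O6 in place of C8, and C8 is left with two neighbours, O6 and the furan carbon.

Geometries from B3LYP-D3(BJ)/def2-SVP; on them electronic energies in the gas phase, barriers from the reactant at its lowest located minimum. The barrier of this step: 36.5 kcal/mol at B3LYP-D3(BJ)/def2-SVP; 32.4 kcal/mol at B3LYP-D3(BJ)/def2-TZVP; the move, -4.1 kcal/mol. That move has a median of -3.6 kcal/mol in its class (81 steps computed alike) and runs from -4.1 kcal/mol to -3.2 kcal/mol in eight of ten: this step lies at the lower edge of that span. What to allow for on a next step of this class computed alike: 0.5 kcal/mol around the barrier at B3LYP-D3(BJ)/def2-SVP with the class's median added, as in eight of ten or more of these steps. For this step too the sum came within the allowance: 32.9 kcal/mol, 0.5 kcal/mol from its barrier at B3LYP-D3(BJ)/def2-TZVP; taken as it is, the barrier at B3LYP-D3(BJ)/def2-SVP misses that at B3LYP-D3(BJ)/def2-TZVP by 4.1 kcal/mol; this step is one of the 81 steps counted.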